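The bonds that have to be made and broken in `C[C:7](=[O:9])[O:2][C@@H:6](c1ccc(C#N)cc1)[CH3:8]>>C[C:7]([OH:9])=[O:2].N#Cc1ccc([CH:6]=[CH2:8])cc1` are three: H8-C8 and C6-O2 break, and H8-O9 forms. As drawn, from left to right, this step is an ester pyrolysis (syn elimination of an acid from a carboxylic or carbonic ester). The reactant, `C[C:7](=[O:9])[O:2][C@H:6]([CH3:8])c1ccc(C#N)cc1`, is an acetate ester. Its carbonyl carbon C7 bears a methyl group, the doubly bonded oxygen O9 and the singly bonded oxygen O2. O2 links the acetyl part to C6, a stereocentre that bears one hydrogen, the methyl carbon C8 and a benzene ring with a cyano group para to C6. C8 carries three hydrogens, and H8 is the one transferred; the other two remain on C8. The receiving atom is O9, and C7, O2 and C6 form the chain between O9 and C8. At the saddle point the reacting atoms H8, O9, C7, O2, C6 and C8 form a ring of six atoms. Within the ester unit, C7-O9 drops to a single bond and O2-C7 rises to a double bond. Between the two carbons that lose their partners, C8-C6 rises to a double bond. No bond of the cyano group, the benzene ring or the methyl group on C7 changes. Two molecules result. In acetic acid, `C[C:7](=[O:2])[OH:9]`, O9 now bears the former H8 and O2 is the carbonyl oxygen. In the alkene product, `[CH2:8]=[CH:6]c1ccc(C#N)cc1`, C6 and C8 make up a vinyl group on the ring, and C6 is a stereocentre no longer. Electronic energies in the gas phase, barriers from the reactant at its lowest located minimum; both levels on geometries from B3LYP-D3(BJ)/def2-SVP. Between B3LYP/def2-SVP and B3LYP-D3(BJ)/def2-SVP this step's barrier moves by -0.2 kcal/mol: from 44.6 kcal/mol to 44.4 kcal/mol. Eight of ten of the 151 steps of its class computed alike show a move between -1.1 kcal/mol and +0.7 kcal/mol, with a median of -0.2 kcal/mol: this step lies inside that span. Between B3LYP/def2-SVP and B3LYP-D3(BJ)/def2-SVP the class's median move is small, -0.2 kcal/mol: on a next step of this class computed alike it is the allowance that counts: 0.9 kcal/mol around the barrier at B3LYP/def2-SVP with the median added, as in eight of ten or more of these steps. For this step the sum is 44.4 kcal/mol and the barrier at B3LYP-D3(BJ)/def2-SVP 44.4 kcal/mol: 0.0 kcal/mol apart, within the allowance; with nothing added the two barriers lie 0.2 kcal/mol apart; this step is itself among the 151 steps counted.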